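Which bonds have to be made and broken to get from one side to the other in `COC(=O)[c:8]1c(=O)o[cH:1][cH:7][cH:3]1.CS/[CH:2]=[CH:4]/C>>COC(=O)[C@@:8]12C(=O)O[C@@H:1]([CH:7]=[CH:3]1)[C@H:4](C)[C@H:2]2SC`?

The step drawn here, read from left to right, is a Diels-Alder reaction of a 2-pyrone with an alkene.

Two bonds form, C8-C2 and C1-C4, and neither exists in the reactants. No bond breaks outright; the other four changes are changes of bond order. In the pyrone `COC(=O)[c:8]1[cH:3][cH:7][cH:1]oc1=O`, the six-membered ring runs from C8 through the lactone carbonyl carbon and the ring oxygen to C1, then on through C7 and C3 back to C8. Drawn with localised bonds, this ring has its carbon-carbon double bonds at C8-C3 and C7-C1, and a single bond at C3-C7. C8-C3 drops to a single bond, C7-C1 drops to a single bond, and C3-C7 rises to a double bond. In the alkene `C/[CH:4]=[CH:2]/SC`, the double bond is C2-C4, and it drops to a single bond.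

Now the reacting atoms. C8 carries the methyl ester group and is bonded to the lactone carbonyl carbon. C1 carries a hydrogen and is bonded to the ring oxygen. C2 carries the methylthio group and a hydrogen, C4 carries a methyl group and a hydrogen, and the methylthio and methyl groups stand trans across C2-C4 as drawn.

The product is bicyclic. A new six-membered carbon ring runs through C8, C2, C4, C1, C7 and C3, and the lactone bridge spans it from C8 to C1. C8 now bears C2 as its fourth carbon neighbour, C1 bears C4 beside the ring oxygen, and the drawing gives C8, C1, C2 and C4 each a defined stereocentre.

On geometries from B3LYP-D3(BJ)/def2-SVP throughout: electronic energies in the gas phase, with barriers from the separated molecules.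

The barrier of this step: 14.6 kcal/mol at M06-2X/def2-TZVP; 15.1 kcal/mol at ωB97M-V/def2-TZVP; the move, +0.5 kcal/mol.

Of its class 31 steps are computed alike: for them that move has a median of 0.0 kcal/mol, and eight of ten lie between -0.4 kcal/mol and +0.5 kcal/mol: this step lies at the upper edge of that span.

The class's median move, 0.0 kcal/mol, is small: what counts on a next step of this class computed alike is the allowance: the barrier at M06-2X/def2-TZVP with the median added came within 0.5 kcal/mol of the barrier at ωB97M-V/def2-TZVP in eight of ten or more of these steps.

Tried on this step: 14.6 kcal/mol expected, 15.1 kcal/mol found at ωB97M-V/def2-TZVP: off by 0.5 kcal/mol, inside the allowance.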